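`COC(=O)[C:1]1=[C:3](C(F)(F)F)[N:8](C)[C:4](=[O:2])[C:10]1=O>>COC(=O)[C:1](/[C:3](C(F)(F)F)=[N:8]/C)=[C:10]=O.[C-:4]#[O+:2]`

`COC(=O)[C:1]1=[C:3](c2cccc(F)c2)[N:8](C)[C:4](=[O:2])[C:10]1=[O:7]>>COC(=O)[C:1](/[C:3](c1cccc(F)c1)=[N:8]/C)=[C:10]=[O:7].[C-:4]#[O+:2]`

The two reactions shown share their class: either one, taken from left to right as drawn, is a loss of carbon monoxide from a pyrrole-2,3-dione to an imidoylketene.

Same in both members: the left-hand side is a five-membered ring with a methyl group on its nitrogen, a methyl ester on one ring carbon and two neighbouring carbonyl groups. Ring atoms in order: C1 with the ester, C3, N8 with the methyl, C4 and C10, the last two being the carbonyl carbons. The right-hand side is two separate molecules, the open-chain imidoylketene and carbon monoxide.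

Two bonds are gone on the right: N8-C4 and C4-C10. The five-membered ring no longer exists, and C4 with O2 is now the carbon monoxide. C4-O2 is drawn double on the left and triple on the right. N8-C3 rises to a double bond, the imine of the product. C10-C1 rises to a double bond, which makes C1 and C10 the carbons of the ketene. C1-C3 drops to a single bond.

The one thing that differs is the group on C3. In the trifluoromethyl member it is a carbon bearing three fluorines. In the 3-fluorophenyl member it is a benzene ring joined through one ring carbon, with fluorine at the meta position. So on the left the group sits directly on an atom whose bonds change, with N8 and C1 as neighbours of that atom and C4 and C10 further off. On the right it sits on the imine carbon C3, between N8 and the ketene carbon C1.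

For both members the reaction energy is taken between the separate, relaxed molecules of the two sides, right-hand side less left-hand side; reactants and products keep their gas-phase structures, and the solvent model is applied to these in a single-point calculation; which member has the lower, that is the more negative, reaction energy is said only for differences above 1.0 kcal/mol; the level B3LYP-D3(BJ)/def2-SVP and electronic energy are common to the four reaction energies.

For the reaction energy in the gas phase the calculation returns 35.2 kcal/mol for the trifluoromethyl member and 39.6 kcal/mol for the 3-fluorophenyl member, so that the trifluoromethyl member lies 4.4 kcal/mol lower.

The trifluoromethyl member's reaction energy in a conductor-like polarizable continuum model of acetonitrile amounts to 38.9 kcal/mol, the 3-fluorophenyl member's to 44.9 kcal/mol, so that the trifluoromethyl member lies 6.0 kcal/mol lower.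

The difference, the 3-fluorophenyl member's reaction energy less the trifluoromethyl member's, is itself a reaction energy: that of a formal exchange, the 3-fluorophenyl member's reaction run forwards and the trifluoromethyl member's run backwards.

Between the gas phase and the conductor-like model of acetonitrile the shifts in reaction energy are +3.7 kcal/mol for the trifluoromethyl member, +5.3 kcal/mol for the 3-fluorophenyl member; that takes the difference from +4.4 kcal/mol to +6.0 kcal/mol: a change of 1.6 kcal/mol.

For 202 pairs from 139 reactions of the class, 0.7 kcal/mol is the median size of a difference's change, 4.5 kcal/mol that of a reaction energy's shift; in eight pairs out of ten the change is 1.6 kcal/mol or less; ranking is possible in the gas phase for 150 pairs: in the conductor-like model of acetonitrile the ranking comes out the same in 135, opposite in none, too close to call in 15; this pair was itself counted.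

If a further pair from the class is to be judged, the difference in the gas phase is kept as the estimate in the conductor-like model of acetonitrile, with 1.6 kcal/mol either way covering eight cases out of ten; of the 150 ranked pairs the ranking survives in 135; the 0.7 kcal/mol of a difference compares with 4.5 kcal/mol for a reaction energy on its own: at least double; the counts compare one setting with the other and give no verdict on the continuum model.

This pair's own difference changes by 1.6 kcal/mol between the two settings, within the rule's 1.6 kcal/mol; the trifluoromethyl member stays the lower member, in the gas phase and in the conductor-like model of acetonitrile.

How often such an estimate holds was counted on some computed cases of the class; for further cases it may hold less often.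

B3LYP-D3(BJ)/def2-SVP puts the gas-phase reaction energies too high: on the same geometries ωB97M-V/def2-TZVP gives +24.4 kcal/mol for the trifluoromethyl member and +28.6 kcal/mol for the 3-fluorophenyl member.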